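How high is the barrier of this step, if one saddle point can be quoted with several different numbers?

Let us start with the structures, before any energy. The reaction as drawn is `Cl/[CH:8]=[CH:9]/[CH:6]=[CH2:4].Fc1cccc(C[CH:7]=[O:2])c1>>Fc1cccc(C[C@@H:7]2[C@@H:8](Cl)[CH:9]=[CH:6][CH2:4][O:2]2)c1`. On the left stands a chain of four carbons, C8, C9, C6 and C4. C8 carries the chlorine atom, and C4 is a methylene end. The partner holds the carbon-oxygen double bond C7-O2. C7 carries one hydrogen and a methylene group, and that methylene group links it to the benzene ring with the fluorine atom.

Now compare the two sides. C8-C7 forms and C4-O2 forms. C9-C6 rises to a double bond, while C8-C9, C6-C4 and C7-O2 each drop to a single bond. The product holds a six-membered ring of O2, C7, C8, C9, C6 and C4, with the chlorine atom still on C8. At the transition state the reacting atoms form a ring of six atoms, and the shape is exo.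

The step drawn here, read from left to right, is a hetero-Diels-Alder reaction of a diene with a heterodienophile.

Three questions are open. From where is the barrier counted? How does it change with the level of theory on the same geometries? Where does the step lead?

Energies are given in electronic energy at ωB97M-V/def2-TZVP//B3LYP-D3(BJ)/def2-SVP in the gas phase and a barrier is counted from the separated molecules, unless something else is named. The calculation gives the step a 23.9 kcal/mol barrier in electronic energy above the separated molecules at ωB97M-V/def2-TZVP//B3LYP-D3(BJ)/def2-SVP in the gas phase.

Take the starting point next. The two partners can be counted as separate molecules or as the complex they form at the reactant end of the path. From that complex, the same saddle point carries a 27.2 kcal/mol barrier in electronic energy above the complex of the two partners at ωB97M-V/def2-TZVP//B3LYP-D3(BJ)/def2-SVP in the gas phase. How far apart do the two zeros lie at the level of the geometry? Counted from the complex of the two partners the barrier in electronic energy at B3LYP-D3(BJ)/def2-SVP in the gas phase is 5.8 kcal/mol higher than counted from the separated molecules. One caution: in a basis of this size each partner borrows the other's basis functions once the two are close, which lowers the complex and the transition state by a few kcal/mol against the separated molecules (basis-set superposition).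

Now for the level of theory. Keep the geometries fixed and change only the method used for the energy: what comes out? Side by side, the barrier in electronic energy above the separated molecules in the gas phase, always with the saddle point and the minima on both sides as optimised at B3LYP-D3(BJ)/def2-SVP, comes to 16.9 kcal/mol at B3LYP-D3(BJ)/def2-SVP, 16.9 kcal/mol at B3LYP-D3(BJ)/6-31G(d), 21.9 kcal/mol at M06-2X/6-311+G(d,p), 24.0 kcal/mol at ωB97X-D/6-311+G(d,p) and 23.9 kcal/mol at ωB97M-V/def2-TZVP. Each of the other levels can now be held against the level of the geometry. Set against B3LYP-D3(BJ)/def2-SVP, B3LYP-D3(BJ)/6-31G(d)//B3LYP-D3(BJ)/def2-SVP moves the barrier, counted from the separated molecules, by 0.0 kcal/mol: the two values count as about the same; both barriers are in electronic energy in the gas phase. Next, set against B3LYP-D3(BJ)/def2-SVP, M06-2X/6-311+G(d,p)//B3LYP-D3(BJ)/def2-SVP raises the barrier, counted from the separated molecules, by 5.0 kcal/mol; both barriers are in electronic energy in the gas phase. Last, set against B3LYP-D3(BJ)/def2-SVP, ωB97X-D/6-311+G(d,p)//B3LYP-D3(BJ)/def2-SVP raises the barrier, counted from the separated molecules, by 7.1 kcal/mol; both barriers are in electronic energy in the gas phase.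

Where does the step lead? The path has a reaction energy that comes to -24.5 kcal/mol in electronic energy between the minima at the two ends of the path at B3LYP-D3(BJ)/def2-SVP in the gas phase. The step has a reaction energy that comes to -27.0 kcal/mol in electronic energy between the minima at the two ends of the path at ωB97M-V/def2-TZVP//B3LYP-D3(BJ)/def2-SVP in the gas phase.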